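Which bonds have to change in `C[S:1][O:2][CH2:5][C:8]#[C:9]c1ccccc1Cl>>C[S@@:1](=[O:2])[C:9](c1ccccc1Cl)=[C:8]=[CH2:5]`, and how high is the barrier of this step?

The bond to be made is C9-S1, and the bond to be broken is C5-O2. As drawn, from left to right, this step is a [2,3]-sigmatropic rearrangement of a propargylic sulfenate to an allenyl sulfoxide.

Let us read the reactant `C[S:1][O:2][CH2:5][C:8]#[C:9]c1ccccc1Cl` along its chain. S1 has two neighbours: the carbon of a methyl group and O2, joined to it by a single bond. O2 also has two neighbours, S1 and C5. C5 is a methylene carbon with two hydrogens, and its other bond goes to C8. C8 and C9 are the two carbons of the triple bond, and C8 carries no substituent beyond C5 and C9. C9 bears a phenyl ring with a chlorine on the ring carbon next to the point of attachment. From S1 to C9 that makes a chain of five atoms.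

Now the changes. C9-S1 forms and joins the two ends of that chain. C5-O2 breaks, which leaves O2 bonded to S1 alone. Three further bonds change their order within the chain. O2-S1 rises to a double bond, C8-C5 rises to a double bond, and C9-C8 drops from a triple to a double bond. The methyl group and the chlorinated ring keep their own bonds throughout. At the saddle point the reacting atoms S1, O2, C5, C8 and C9 form a ring of five atoms.

What is new in the product `[CH2:5]=[C:8]=[C:9](c1ccccc1Cl)[S@@:1](C)=[O:2]` is an allene running through C9, C8 and C5, with C5 as its methylene end, and a sulfoxide at S1, which now bears the methyl group, O2 and C9 and is drawn with a defined configuration.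

Geometries from B3LYP-D3(BJ)/def2-SVP; on them electronic energies in the gas phase, barriers from the reactant at its lowest located minimum. From M06-2X/def2-TZVP to ωB97M-V/def2-TZVP this step's barrier goes from 26.1 kcal/mol to 23.8 kcal/mol: by -2.3 kcal/mol. For that change the class's median is -1.7 kcal/mol over 42 steps computed alike; eight of ten lie between -2.4 kcal/mol and -1.3 kcal/mol; this step lies inside that span. The barrier at M06-2X/def2-TZVP with the class's median added came within 0.7 kcal/mol of the barrier at ωB97M-V/def2-TZVP in eight of ten or more of these steps: allow for as much on a next step of the class. For this step too the sum came within the allowance: 24.4 kcal/mol, 0.6 kcal/mol from its barrier at ωB97M-V/def2-TZVP; without the median added the miss is 2.3 kcal/mol; this step is one of the 42 steps counted.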